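What could the forecaster see, and what was hidden from it? It saw the two drawn structures, the list of bonds that change, and the method to be used. It saw no length, no bond order and no energy.

The reactant is `C[C:1](CN[N:6]=[CH2:4])=[CH2:3]` and the product is `[H]/[C-:4]=[N+:6]1\NC[C:1]1(C)[CH3:3]`. The changes can be read off by setting these two pictures side by side. C1-N6 forms. C3-H4 forms. C4-H4 breaks. In the product N6 sits in a ring of four atoms and bears a formal positive charge, and C4 stands outside that ring with a formal negative charge. At the saddle point the reacting atoms form a ring of five.

What did the forecaster make of this? The forecaster reasoned that a small ring and two fresh formal charges would place the product high above the reactant. It reasoned that giving up a carbon-hydrogen bond at the imine carbon while closing that ring would be costly, and it expected a high barrier for that reason. The forecaster concluded that a transition state before such a product should be late. It therefore expected the carbon-nitrogen distance to be contracted toward a single bond, and it expected the hydrogen to sit close to its new carbon.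

Where do the atoms stand in the calculated geometry? The saddle point shows C3-H4 at 1.61 Å and C1-N6 at 1.74 Å and C4-H4 at 1.36 Å at the transition state.

A length alone does not tell what share of a bond is made. What has to be known next is what the bond measures mean: the charges are IAO charges and the bond orders are of Wiberg's kind, in the IAO basis, at B3LYP-D3(BJ)/def2-SVP on the data set's geometries. On how far each bond has come: C1-N6 stands at 61% of its change in bond order at the transition state, and C3-H4 stands at 39% of its change in bond order. For the bond that is given up, C4-H4 stands at 42% of its change in bond order. Over all three, the three forming and breaking bonds have made 47% of their change in bond order on average. The calculation also gives C1-C3 with a bond order of 1.30.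

How high is the saddle point? A convention must be fixed before any height can be named: what follows is electronic energy at B3LYP-D3/TZVP in the gas phase wherever nothing else is named, with each barrier counted from the reactant as the data set optimised it on its own. The energies are the RGD1 data set's own, at B3LYP-D3/TZVP; the set assigned the saddle point to this reaction with a trained classifier and reports no path followed from it at a DFT level; bond orders and charges are ours, at B3LYP-D3(BJ)/def2-SVP on the data set's geometries. The calculation gives a barrier of 81.7 kcal/mol in electronic energy at B3LYP-D3/TZVP in the gas phase (above the reactant as the data set optimised it on its own). For the two sides it gives a reaction energy of 38.1 kcal/mol in electronic energy at B3LYP-D3/TZVP in the gas phase (between the molecules of the two sides, each as the data set optimised it on its own). The way back has a 43.6 kcal/mol reverse barrier in electronic energy at B3LYP-D3/TZVP in the gas phase (above the product as the data set optimised it on its own).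

Now the verdicts, guess by guess. On the height: the blind forecast of 55.0 kcal/mol for the barrier in electronic energy at B3LYP-D3/TZVP in the gas phase (above the reactant as the data set optimised it on its own) came out 26.7 kcal/mol too low. On the new bond to hydrogen: the blind forecast of 1.35 Å for C3-H4 at the transition state came out 0.26 Å too short. On the ring-closing bond: the forecast of 1.80 Å for C1-N6 came out 0.06 Å too long, which counts as a hit. On the character of the saddle point: the blind forecast that the transition state would be late does not hold: this is a central transition state.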